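In `CO/[CH:3]=[CH:6]\[CH2:8][O:1][CH:5]=[CH2:4]` an oxygen, O1, joins two carbon chains. On one side stands a vinyl group, C5 and C4, with C5 bonded to O1. On the other side the methylene carbon C8 is bonded to O1 and leads on to the double bond of C6 and C3. C3 carries a methoxy group.

Which bonds must change to reach `CO[C@H:3]([CH2:4][CH:5]=[O:1])[CH:6]=[CH2:8]`? C4-C3 forms and O1-C8 breaks. Around them, C5-O1 rises to a double bond, which makes the aldehyde, and C8-C6 rises to a double bond, which makes the new vinyl end. C4-C5 drops to a single bond, and C6-C3 drops to a single bond as well. C3 keeps its methoxy group and becomes a stereocentre.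

What shape does the saddle point take? In the optimised structure the reacting atoms form a ring of six atoms, and this ring is a boat.

How high is the barrier, and is there only one number for it? A height needs a convention: unless something else is named, an energy here is an electronic energy at ωB97M-V/def2-TZVP on geometries from B3LYP-D3(BJ)/def2-SVP in the gas phase, and a barrier is counted from the reactant at its lowest located minimum. By that convention the step has a barrier in electronic energy above the reactant at its lowest located minimum at ωB97M-V/def2-TZVP//B3LYP-D3(BJ)/def2-SVP in the gas phase that comes to 37.0 kcal/mol.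

What do other levels give on the same geometries? Side by side, with the saddle point and the minima on both sides kept as optimised at B3LYP-D3(BJ)/def2-SVP, the barrier in electronic energy above the reactant at its lowest located minimum in the gas phase comes to 31.2 kcal/mol at B3LYP-D3(BJ)/def2-SVP, 32.2 kcal/mol at B3LYP/6-31G(d), 38.7 kcal/mol at M06-2X/def2-TZVP, 35.0 kcal/mol at PBE0-D3(BJ)/def2-SVP and 37.0 kcal/mol at ωB97M-V/def2-TZVP.

How does each stand against the level that made the geometries? For the plain functional with the other basis, set against B3LYP-D3(BJ)/def2-SVP, B3LYP/6-31G(d)//B3LYP-D3(BJ)/def2-SVP moves the barrier, counted from the reactant at its lowest located minimum, by 1.0 kcal/mol, which counts as about the same, both in electronic energy in the gas phase. Next, set against B3LYP-D3(BJ)/def2-SVP, PBE0-D3(BJ)/def2-SVP//B3LYP-D3(BJ)/def2-SVP raises the barrier, counted from the reactant at its lowest located minimum, by 3.8 kcal/mol, both in electronic energy in the gas phase. Finally, set against B3LYP-D3(BJ)/def2-SVP, M06-2X/def2-TZVP//B3LYP-D3(BJ)/def2-SVP raises the barrier, counted from the reactant at its lowest located minimum, by 7.5 kcal/mol, both in electronic energy in the gas phase.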